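Which bonds change between the labelled atoms in the reaction `C[C:3]1=[C:9]([N+](=O)[O-])[C:8](=[O:5])[C:4](=[O:1])[N:10]1C>>C/[C:3]([C:9]([N+](=O)[O-])=[C:8]=[O:5])=[N:10]\C.[C-:4]#[O+:1]`, and what does each reacting atom bear on either side of the arrow?

In the reactant `C[C:3]1=[C:9]([N+](=O)[O-])[C:8](=[O:5])[C:4](=[O:1])[N:10]1C`, a nitro group sits on C9 and a methyl group on C3, and these two carbons are joined by the one carbon-carbon double bond of the ring. N10 carries a second methyl group and stands between C3 and C4. C4 bears O1 and C8 bears O5, each as a carbonyl oxygen, and C4 is bonded to C8, so the two carbonyl groups are adjacent. The ring is five-membered and runs N10, C3, C9, C8, C4. The nitro group holds the only formal charges in the reactant, plus on its nitrogen and minus on one oxygen.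

As drawn, from left to right, this step is a loss of carbon monoxide from a pyrrole-2,3-dione to an imidoylketene.

Two bonds break, N10-C4 and C4-C8, and both are bonds of C4 within the ring. Each of the two ring bonds of C4 is lost, so C4 and O1 are set free as a separate molecule, and C4-O1 rises to a triple bond in `[C-]#[O+]`. The other four ring atoms remain linked as an open chain, in the sequence C8, C9, C3, N10. Three bonds of that chain are rewritten. N10-C3 rises to a double bond, C9-C3 drops to a single bond, and C8-C9 rises to a double bond. The open product `C/[N:10]=[C:3](\C)[C:9](=[C:8]=[O:5])[N+](=O)[O-]` thus holds a new carbon-nitrogen double bond at C3, which still bears its methyl group, and N10 still bears its own. C9 keeps the nitro group and now links the carbon of that double bond to C8. C8 bears two double bonds, to C9 and to O5, and this is the ketene end of the chain.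

Counted from the reactant at its lowest located minimum; in this class one molecule passes through the saddle point; all at B3LYP-D3(BJ)/def2-SVP, geometries and harmonic frequencies too, as an ideal gas at 298.15 K and 1 atm. A Gibbs free energy of activation adds to the electronic barrier the changes in zero-point energy, thermal enthalpy and, times minus the temperature, entropy. 48.1 kcal/mol in electronic energy, 43.5 kcal/mol in free energy: a correction of -4.6 kcal/mol. The entropy term alone comes to -1.9 kcal/mol: a single molecule keeps its translation and nearly all its rotation on the way to the saddle point. Four in five of 176 counted reactions of the class show a correction from -5.5 kcal/mol to -4.2 kcal/mol, median -4.8 kcal/mol; here it lies inside that range. Taking 4.8 kcal/mol off the electronic barrier of each of these reactions gave the one in free energy to within 0.7 kcal/mol in at least four cases in five: the margin to keep. For this reaction the median correction gives 43.3 kcal/mol, the computed barrier 43.5 kcal/mol: a gap of 0.2 kcal/mol, inside the margin.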